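Begin with the ring in which the bonds change, and read it off the reaction as drawn: `CC[C:9]#[N+:6][O-:4].O=C1C=C(Cl)C(=O)[CH:1]=[CH:7]1>>CC[C:9]1=[N:6][O:4][C@H:7]2C(=O)C=C(Cl)C(=O)[C@@H:1]12`. Which atoms make that ring? At the saddle point the reacting atoms C9, N6, O4, C7 and C1 form a ring of five atoms. Three of them come from the nitrile oxide `CC[C:9]#[N+:6][O-:4]`: C9 carries the ethyl group and a triple bond to N6, N6 bears the formal plus charge, and O4, the terminal atom, bears the formal minus charge. The other two come from the chloroquinone `O=C1[CH:7]=[CH:1]C(=O)C(Cl)=C1`, a six-membered ring with two carbonyl groups and two carbon-carbon double bonds. One of those double bonds carries the chlorine. The other, C1-C7, carries one hydrogen on each of its carbons.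

Which of the two reacts? You can see it in the product `CC[C:9]1=[N:6][O:4][C@H:7]2C(=O)C=C(Cl)C(=O)[C@@H:1]12`: C1-C7 is the bond that takes part, and the chlorine-bearing double bond stands untouched. Each of C1 and C7 is joined to a carbonyl carbon, and the carbonyl carbon on C1 is the one next to the chlorine-bearing carbon. So the two ends of the reacting bond differ, and you have to ask how the ends pair up. As drawn, C9 bonds to C1 and O4 bonds to C7.

Now count neighbours. C9 starts with two and ends with three, keeping its ethyl group and N6 and taking on C1. O4 starts with one, N6, and ends with two, N6 and C7. C1 and C7 each keep their hydrogen and their carbonyl carbon, and the six-membered ring stays, now fused to the new ring at C1-C7. C9-C1 and O4-C7 form in the same step.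

How high does that step stand, and how far does its barrier shift from one setting to the next?

Energies are electronic, at B3LYP-D3(BJ)/def2-SVP; the barrier is counted from the complex of the two partners; each number in a solvent rests on single points at the gas-phase geometries and is set against the gas phase; 0.5 kcal/mol or less counts as about the same. For this pair of partners the calculation gives a barrier of 13.6 kcal/mol in the gas phase. The conductor-like model raises the barrier by 0.1 kcal/mol in acetonitrile and leaves it unchanged to the tenth of a kcal/mol in toluene: both count as about the same as in the gas phase. SMD raises the barrier by 0.2 kcal/mol in acetonitrile and raises it by 0.6 kcal/mol in toluene: the first counts as about the same as in the gas phase. The two continuum models part most for toluene: SMD gives a barrier 0.6 kcal/mol higher than the conductor-like model. The charges are IAO charges. The labelled atoms are C9, N6 and O4 of the nitrile oxide and C1 and C7 of the quinone ring: at them C9-C1 and O4-C7 form, C9-N6 drops to a double bond, C1-C7 drops to a single bond, and N6-O4 is drawn single on both sides. The labelled atoms bear 0.11 e less charge, whatever its sign, at the transition state than at the reactant end of the path. In every 100 steps computed alike whose labelled atoms bear over 0.10 e less charge, signs aside, at the transition state, acetonitrile in the conductor-like model lowers the barrier in 30, raises it in 35 and leaves it about the same in 35: this step belongs to the 35 with about the same barrier; in SMD acetonitrile leaves this step's barrier about the same.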